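The bonds to be made and broken, by their atom labels, are read from the reaction as drawn: `Clc1ccccc1[C:7]#[N+:4][S-:1].C[C:8]#[C:6]Br>>C[c:8]1[s:1][n:4][c:7](-c2ccccc2Cl)[c:6]1Br`. As drawn, from left to right, this step is a 1,3-dipolar cycloaddition of a nitrile sulfide to an alkyne.

Which bonds change? Two bonds form, C7-C6 and S1-C8, and no bond breaks. C7-N4 and C6-C8 are each drawn as a triple bond in the reactants and as a ring bond in the product.

What does the nitrile sulfide bring? It holds a chain of three atoms, C7, N4 and S1, with a triple bond at C7-N4 and a single bond from N4 to S1. N4 carries a formal positive charge and S1 a formal negative charge. C7 bears an aryl group: a benzene ring with a chlorine atom on the carbon next to the point of attachment.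

What does the alkyne bring? C8 and C6 are the two ends of its triple bond. C8 bears a methyl group, C6 a bromine atom, and neither end bears hydrogen.

Which atom meets which? As drawn, the carbon end of the nitrile sulfide, C7, meets the bromine-bearing C6 in the new bond C7-C6. The sulfur end, S1, meets the methyl-bearing C8 in the new bond S1-C8.

What is new in the product? A five-membered ring, closed by these two bonds, holds S1 and N4 as neighbours. Its carbons C7, C6 and C8 bear the aryl group, the bromine atom and the methyl group, and the product is drawn with no formal charges.

On geometries from B3LYP-D3(BJ)/def2-SVP throughout: electronic energies in the gas phase, with barriers from the separated molecules. From M06-2X/def2-TZVP to ωB97M-V/def2-TZVP this step's barrier goes from 14.6 kcal/mol to 11.8 kcal/mol: by -2.8 kcal/mol. The class's own record, 298 steps computed alike: a median move of -1.8 kcal/mol, eight of ten from -2.5 kcal/mol to -1.2 kcal/mol: this step lies under the lower end of that span. What to allow for on a next step of this class computed alike: 0.7 kcal/mol around the barrier at M06-2X/def2-TZVP with the class's median added, as in eight of ten or more of these steps. Held against this step: the sum, 12.8 kcal/mol, lies 1.0 kcal/mol from the barrier at ωB97M-V/def2-TZVP, 11.8 kcal/mol: outside the allowance.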